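`CC(C)[C:7]1=[CH:2][C@@H:8]2[CH2:1][CH2:3][C@H:4]1[C:10](C#N)=[C:11]2C#N`

C4 and C8 are the two carbons to look at in `CC(C)[C:7]1=[CH:2][C@@H:8]2[CH2:1][CH2:3][C@H:4]1[C:10](C#N)=[C:11]2C#N`. Each is a bridgehead with one hydrogen. C8 has the cyano-bearing C11 on one side and C2, which carries only a hydrogen, on the other. C4 has the cyano-bearing C10 on one side and C7, which carries the isopropyl group, on the other. The remaining neighbour of each bridgehead is a plain methylene carbon, C1 on C8 and C3 on C4, and these two methylene carbons are joined to each other. The saturated bridge therefore carries no substituent at all.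

The step as drawn is `CC(C)[C:7]1=[CH:2][C@@H:8]2[CH2:1][CH2:3][C@H:4]1[C:10](C#N)=[C:11]2C#N>>CC(C)[c:7]1[cH:2][cH:8][c:11](C#N)[c:10](C#N)[cH:4]1.[CH2:1]=[CH2:3]`. The step drawn here, read from left to right, is a retro-Diels-Alder loss of an alkene from a bicyclooctadiene to an arene. Two bonds break, C8-C1 and C4-C3. C3-C1 rises to a double bond and leaves as ethylene, `C=C`. The six-membered ring left behind is the benzene ring of `CC(C)c1ccc(C#N)c(C#N)c1`, with the isopropyl group and both cyano groups still on it.

The saddle point and the minima on both sides were optimised at B3LYP-D3(BJ)/def2-SVP, and every other level here is a single point on those same geometries. How high is the barrier to losing ethylene, and how far does that figure differ from level to level? For the figures that answer this, energies are given in electronic energy at B3LYP-D3(BJ)/def2-SVP in the gas phase, unless something else is named, and a barrier is counted from the reactant at its lowest located minimum.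

With the functional kept and only the basis set changed, set against B3LYP-D3(BJ)/def2-SVP, B3LYP-D3(BJ)/def2-TZVP//B3LYP-D3(BJ)/def2-SVP lowers the barrier, counted from the reactant at its lowest located minimum, by 2.8 kcal/mol, both in electronic energy in the gas phase. With a different functional, on the first of its two basis sets, set against B3LYP-D3(BJ)/def2-SVP, M06-2X/6-31G(d)//B3LYP-D3(BJ)/def2-SVP raises the barrier, counted from the reactant at its lowest located minimum, by 5.1 kcal/mol, both in electronic energy in the gas phase. On its second basis set, set against B3LYP-D3(BJ)/def2-SVP, M06-2X/def2-TZVP//B3LYP-D3(BJ)/def2-SVP raises the barrier, counted from the reactant at its lowest located minimum, by 3.0 kcal/mol, both in electronic energy in the gas phase. With a third functional, set against B3LYP-D3(BJ)/def2-SVP, PBE0-D3(BJ)/def2-SVP//B3LYP-D3(BJ)/def2-SVP raises the barrier, counted from the reactant at its lowest located minimum, by 6.5 kcal/mol, both in electronic energy in the gas phase.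

That leaves the barriers themselves. With the saddle point and the minima on both sides kept as optimised at B3LYP-D3(BJ)/def2-SVP, the barrier in electronic energy above the reactant at its lowest located minimum in the gas phase comes to 31.4 kcal/mol at B3LYP-D3(BJ)/def2-SVP, 28.6 kcal/mol at B3LYP-D3(BJ)/def2-TZVP, 36.5 kcal/mol at M06-2X/6-31G(d), 34.4 kcal/mol at M06-2X/def2-TZVP and 37.9 kcal/mol at PBE0-D3(BJ)/def2-SVP.

Now the energy of the whole step, starting material against the two products. From the optimised structures the calculation gives a reaction energy in electronic energy between the separate, relaxed molecules of the two sides at B3LYP-D3(BJ)/def2-SVP in the gas phase that comes to 4.6 kcal/mol. Next stands a reaction energy in electronic energy between the separate, relaxed molecules of the two sides at B3LYP-D3(BJ)/def2-TZVP//B3LYP-D3(BJ)/def2-SVP in the gas phase that comes to -1.8 kcal/mol. The second functional brings a reaction energy in electronic energy between the separate, relaxed molecules of the two sides at M06-2X/6-31G(d)//B3LYP-D3(BJ)/def2-SVP in the gas phase that comes to 9.2 kcal/mol, and on its other basis set a reaction energy in electronic energy between the separate, relaxed molecules of the two sides at M06-2X/def2-TZVP//B3LYP-D3(BJ)/def2-SVP in the gas phase that comes to 4.2 kcal/mol. The third functional brings a reaction energy in electronic energy between the separate, relaxed molecules of the two sides at PBE0-D3(BJ)/def2-SVP//B3LYP-D3(BJ)/def2-SVP in the gas phase that comes to 14.9 kcal/mol.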